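The isopropyl member: `CC(C)[C:1](C(C)C)=[C:2]=O.C[C:5]#[CH:9]>>CC(C)[C:1]1(C(C)C)[C:2](=O)[CH:9]=[C:5]1C`. The methoxy member: `CO[C:1](OC)=[C:2]=O.C[C:5]#[CH:9]>>CO[C:1]1(OC)[C:2](=O)[CH:9]=[C:5]1C`.

One class holds both reactions shown: taken from left to right as drawn, either one is a [2+2] cycloaddition of a ketene with an alkyne to a cyclobutenone.

Both reactions have the same alkyne on the left-hand side: C5 carries a methyl group, C9 carries a hydrogen, and a triple bond joins the two atoms. Beside it stands a ketene, in which C1 is doubly bonded to C2 and C2 is doubly bonded to oxygen. The right-hand side of each reaction holds one molecule, a cyclobutenone with a four-membered ring. Its ring atoms, in sequence, are C1, C2, C9 and C5. Two bonds form, C1-C5 and C2-C9, and neither has a counterpart on the left-hand side. No connection between two atoms is gone: C1-C2 drops to a single bond, and C9-C5 drops to a double bond. The group on C1 is what is changed from one member to the other. The isopropyl member has two isopropyl groups on C1, and the methoxy member has two methoxy groups there, each bound through its oxygen. On the left-hand side these groups stand on the ketene carbon C1. On the right-hand side they stand on the ring atom C1, which is bonded to C2 and C5. On both sides, then, the changed group sits directly on an atom whose bonds change.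

Either member's reaction energy is a difference between the separate, relaxed molecules of the two sides: right-hand side less left-hand side; the four reaction energies are electronic energies, computed at B3LYP-D3(BJ)/def2-SVP; the structures of reactants and products were optimised once, in the gas phase, and both media use them; lower means more negative or less positive, and a lower member is named only where the two differ by more than 1.0 kcal/mol. For the reaction energy in the gas phase the calculation returns -45.4 kcal/mol for the isopropyl member and -61.2 kcal/mol for the methoxy member: the methoxy member is lower in reaction energy by 15.8 kcal/mol. In a conductor-like polarizable continuum model of acetonitrile, -45.6 kcal/mol is computed as the reaction energy of the isopropyl member, -61.0 kcal/mol as that of the methoxy member: a difference of 15.4 kcal/mol, and the methoxy member lies lower. The difference, the methoxy member's reaction energy less the isopropyl member's, is what a formal exchange would cost or give: the methoxy member's reaction forwards together with the isopropyl member's backwards. From the gas phase to the conductor-like model of acetonitrile, -0.2 kcal/mol is the shift of the isopropyl member's reaction energy and +0.2 kcal/mol that of the methoxy member's; with its sign, the difference is -15.8 kcal/mol before and -15.4 kcal/mol after the change, 0.4 kcal/mol apart. Within the class (63 counted pairs from 55 reactions), a pair's difference changes by a median of 0.6 kcal/mol, against 0.8 kcal/mol for a reaction energy alone, both as sizes; in eight pairs out of ten the change is 1.8 kcal/mol or less; for the 57 pairs that can be ranked in the gas phase, the ranking in the conductor-like model of acetonitrile is the same in 54, reversed in none and too close to call in 3; this pair is part of that count. Given a further pair from this class, take the difference as it stands in the gas phase and use that value in the conductor-like model of acetonitrile: eight pairs out of ten stay within 1.8 kcal/mol; in 54 of the 57 ranked pairs the lower member stays the same; one reaction energy alone shifts by 0.8 kcal/mol in the median, more than the 0.6 kcal/mol of a difference but short of double; the accuracy of the continuum model is not what these counts test. For this pair the rule is off by 0.4 kcal/mol, a miss within the 1.8 kcal/mol that covers eight pairs in ten; the ranking is the same both times: the methoxy member lies lower in the gas phase and in the conductor-like model of acetonitrile.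

How often such an estimate holds was counted on some computed cases of the class; for further cases it may hold less often.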